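In `COC(=O)[N-:5]/[N+:7](C)=[N:6]/C.N#CC[CH:8]=[CH2:9]>>COC(=O)[N:5]1[N:7](C)[N:6](C)[CH2:9][C@@H:8]1CC#N` the bonds to be made are N6-C9 and N5-C8. As drawn, from left to right, this step is a 1,3-dipolar cycloaddition of an azimine to an alkene. The azimine is a chain of three nitrogens. N5 at one end carries the formal negative charge and a methoxycarbonyl group, attached through its carbonyl carbon. N7 in the middle carries the formal positive charge and a methyl group. N6 at the other end carries a methyl group and is drawn with a double bond to N7. The alkene is a terminal one: C9 is its methylene end, and C8 bears one hydrogen and a cyanomethyl group. N6-C9 joins the far end of the chain to the methylene end of the alkene, and N5-C8 joins the nitrogen with the methoxycarbonyl group to the substituted alkene carbon. N6-N7 drops to a single bond, and C9-C8 drops to a single bond. The product has no formal charges and holds a five-membered ring of N5, N7, N6, C9 and C8. C8 is a stereocentre in it, bonded to N5, C9, the cyanomethyl group and one hydrogen. Every structure stays as optimised in the gas phase; a solvent model changes the energy alone; one level serves throughout, B3LYP-D3(BJ)/def2-SVP, and the energies are electronic; as its zero a barrier has the separated molecules. This step's barrier stands at 7.8 kcal/mol in a conductor-like polarizable continuum model of acetonitrile and at 6.9 kcal/mol in the SMD (solvation model based on density) continuum model of acetonitrile, a shift of -0.9 kcal/mol with the change of model. Across the 224 steps counted in this class, this change of model moves the barrier by -0.7 kcal/mol in the median; -1.2 kcal/mol to -0.3 kcal/mol covers eight of ten steps; this step belongs to those counted and lies within that span. Should a further step of the class come up, take 0.7 kcal/mol off the value in the conductor-like model of acetonitrile, and the result estimates that step's barrier in the SMD model of acetonitrile; the margin on that is 0.5 kcal/mol, the span's greatest distance from the median; no error of a continuum model is in that margin, only the spread of the shift; the margin of this class is larger than half of its median shift (0.5 kcal/mol against 0.7 kcal/mol): in eight of ten counted steps the barrier shifts the same way, by -1.2 kcal/mol at one end and -0.3 kcal/mol at the other. Carried out on this step, the rule gives 7.8 kcal/mol less 0.7 kcal/mol, that is 7.1 kcal/mol; the barrier computed in the SMD model of acetonitrile is 6.9 kcal/mol; the two lie 0.2 kcal/mol apart, inside the margin; the barrier in the conductor-like model of acetonitrile, left as it is, lies 0.9 kcal/mol from the value computed in the SMD model of acetonitrile. On the same geometries the more reliable ωB97M-V/def2-TZVP puts this step's gas-phase barrier 7.4 kcal/mol higher than B3LYP-D3(BJ)/def2-SVP does.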